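How far along its path does the saddle point of this step lie, and where does that place the step among others of its class?

The answer begins at the reactant end of the path, before any bond has started to change, with the step as drawn: `CC(=O)c1ccc([C:6]2=[CH:5][CH2:7][S:4](=O)(=O)[CH2:9]2)cc1>>CC(=O)c1ccc([C:6]([CH:5]=[CH2:7])=[CH2:9])cc1.O=[S:4]=O`. As drawn, from left to right, this step is a cheletropic loss of sulfur dioxide from a 3-sulfolene to a diene.

The reactant `CC(=O)c1ccc([C:6]2=[CH:5][CH2:7][S:4](=O)(=O)[CH2:9]2)cc1` holds one ring of five atoms, which runs C6, C5, C7, S4, C9 and back to C6. S4 is the only atom in that ring that is not carbon, and it carries two oxygens, each by a double bond. C6 and C5 share the one carbon-carbon double bond of the ring. C7 and C9 are the two methylene carbons of the ring, and each stands between S4 and one end of that double bond: C7 is bonded to C5, and C9 is bonded to C6. The two ends of the double bond differ. C5 bears a single hydrogen. C6 bears a benzene ring, and that benzene ring carries an acetyl group para to its bond to C6. The two carbon-sulfur bonds of the ring therefore differ as drawn: C7-S4 has its carbon next to C5 with the hydrogen, and C9-S4 has its carbon next to C6 with the benzene ring.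

Two bonds break in this step, C7-S4 and C9-S4. The ring opens, and S4 leaves with its two oxygens as sulfur dioxide, `O=S=O`. The three carbon-carbon bonds of the remaining chain change their order: C7-C5 rises to a double bond, C6-C9 rises to a double bond, and C5-C6 drops to a single bond. The product `[CH2:7]=[CH:5][C:6](=[CH2:9])c1ccc(C(C)=O)cc1` is an open chain of four carbons, C7, C5, C6 and C9, with a double bond at each end: a diene whose two methylene ends are C7 and C9. C6, one inner carbon of the diene, keeps the benzene ring with its acetyl group, and C5, the other inner carbon, keeps its hydrogen.

Energies are electronic, at B3LYP-D3(BJ)/def2-SVP in the gas phase, counted from the minimum at the reactant end of the path; how far a bond has come means the share made of its change in Wiberg bond order between the path's two ends. The step has a barrier of 20.1 kcal/mol and a reaction energy of +2.2 kcal/mol. The saddle point has C7-S4 at 2.42 Å (bond order 0.29) and C9-S4 at 2.18 Å (bond order 0.43). On the mean the two breaking bonds have come 53% of their way at the saddle point; the 408 steps of its class computed alike show a median of 54%, eight of ten between 50% and 58%: this step lies inside that span. Of these steps the half with a reaction energy of +1.1 kcal/mol or under has its saddle points at a median of 54%, the other half at 55%: within a point of each other: in this class the two halves do not part; this step is of the half with the higher reaction energies. Three classes, computed alike and ordered by their median reaction energies, each with that median and, behind it, the median of how far the bonds have come at its saddle points: 118 steps of the kind a 1,3-dipolar cycloaddition of a nitrile oxide to an alkyne: -76.2 kcal/mol, 18%; 174 steps of the kind a 6 pi electrocyclic ring closure: -22.7 kcal/mol, 40%; this step's own class, 408 steps: +1.1 kcal/mol, 54%. Within 4 points of the median of this step's class: there lie eight of ten or more of its steps, and so much a next step of the class has to allow for. With the geometries unchanged, a better level, ωB97M-V/def2-TZVP, gives this step a barrier of 33.6 kcal/mol and a reaction energy of +14.7 kcal/mol. At ωB97M-V/def2-TZVP the median reaction energy for this step's class would be about +14 kcal/mol in place of +1.1 kcal/mol.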